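`COc1cccc([C:9](=[O:3])[CH2:4][C:1](=[O:7])[O-:5])c1`

Let me start with what is drawn. The ring carries a methoxy group and, meta to it, the carbon C9. C9 is a ketone carbon: it holds O3 by a double bond and is joined to the ring and to the methylene carbon C4. C4 is joined on its other side to C1. C1 is the carboxylate carbon, with O7 drawn double and O5 drawn single, and O5 carries the negative charge. So C4 sits between two carbons that each bear oxygen. I write the step out: `COc1cccc([C:9](=[O:3])[CH2:4][C:1](=[O:7])[O-:5])c1>>COc1cccc([C:9]([O-:3])=[CH2:4])c1.[C:1](=[O:7])=[O:5]`. The step drawn here, read from left to right, is a loss of carbon dioxide from a beta-keto carboxylate.

Now I read the changes off the drawing. One bond breaks, and that is C1-C4. C1 leaves with O5 and O7 as `[O:7]=[C:1]=[O:5]`. O5-C1 rises to a double bond. C4-C9 rises to a double bond. C9-O3 drops to a single bond. The negative charge stands on O3 in `[CH2:4]=[C:9]([O-:3])c1cccc(OC)c1`. C4 carries two hydrogens on both sides of the arrow, so no hydrogen moves. The ring and the methoxy group stay as drawn.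

That is all the drawing gives me, and I need terms for the rest. Unless something else is named, barriers are counted from the minimum at the reactant end of the path and given in electronic energy, in a conductor-like polarizable continuum model of water, at B3LYP-D3(BJ)/ma-def2-SVP (with p functions on hydrogen); the geometries were optimised in that medium too. Also, by bond order is meant the Wiberg bond order in the IAO basis, by charge the IAO charge. Along the path the bonds change in one stage.

I look at C1-C4 now, the one bond that breaks. At what point of the stretch does it reach the middle of its change? C1-C4 reaches half of its change at 45% of the stretch of the path in which the bonds change. I stay on C1-C4 and take the next place along the path. 52% of the way along the stretch of the path in which the bonds change, the electronic energy at B3LYP-D3(BJ)/ma-def2-SVP (with p functions on hydrogen) in a conductor-like polarizable continuum model of water lies 21.9 kcal/mol above the minimum at the reactant end of the path; C1-C4 measures 2.23 Å (bond order 0.38).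

Where does the transition state lie? The transition state is reached at 76% of the stretch of the path in which the bonds change. I read C1-C4 once more, at that place. 76% of the way along the stretch of the path in which the bonds change, the electronic energy at B3LYP-D3(BJ)/ma-def2-SVP (with p functions on hydrogen) in a conductor-like polarizable continuum model of water lies 24.7 kcal/mol above the minimum at the reactant end of the path; C1-C4 measures 2.54 Å (bond order 0.14). For the step as a whole, the calculation gives a 23.2 kcal/mol reaction energy in electronic energy between the minima at the two ends of the path at B3LYP-D3(BJ)/ma-def2-SVP (with p functions on hydrogen) in a conductor-like polarizable continuum model of water.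

How far has the bond change come at the transition state? Judged by how far the bond change has come at the transition state, 85% (under 40% early, over 60% late), the transition state is late; the per cent of the stretch says where it lies on the way, which is another measure.

How high is the barrier? The climb comes out as a 24.7 kcal/mol barrier in electronic energy above the minimum at the reactant end of the path at B3LYP-D3(BJ)/ma-def2-SVP (with p functions on hydrogen) in a conductor-like polarizable continuum model of water. Beside it stands a 23.9 kcal/mol barrier in electronic energy above the minimum at the reactant end of the path at ωB97M-V/def2-TZVP//B3LYP-D3(BJ)/ma-def2-SVP (with p functions on hydrogen) in a conductor-like polarizable continuum model of water.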